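In `C[Si-:3](C)[S@@H+:5]Cc1ccccc1F>>C[SiH:3](C)[S:5]Cc1ccccc1F`, the bonds to be made and broken are Si3-H5 and S5-H5. As drawn, from left to right, this step is a shift of a hydrogen from sulfur to silicon in the Lewis adduct of a silylene with a single thiol molecule, the second half of the insertion into the S-H bond, computed in the gas phase.

What does the reactant hold at silicon? Si3 carries two methyl groups and a bond to S5, and it is drawn with a formal negative charge and with no hydrogen.

What does it hold at sulfur? S5 is drawn with a formal positive charge and three bonds: to Si3, to H5 and to a methylene carbon. That methylene carbon is joined to a benzene ring, and a fluorine stands on the ring carbon next to the one that bears the methylene group.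

Between which atoms does H5 change partner? Si3 and S5 are directly bonded, so H5 passes between two neighbouring atoms.

What does the product hold at these two atoms? Si3 has four bonds, to the two methyl groups, to the former H5 and to S5. S5 has two bonds, to Si3 and to the methylene carbon. Both atoms are drawn neutral.

Barriers are told in electronic energy, at B3LYP-D3(BJ)/def2-SVP; barriers are heights above the reactant at its lowest located minimum; the structures are the gas-phase ones throughout, and a solvent model is laid on them in single-point calculations. For this step the calculation gives a barrier of 10.7 kcal/mol in the gas phase and of 12.2 kcal/mol in a conductor-like polarizable continuum model of toluene, a shift of +1.5 kcal/mol with the change of medium. Among the steps counted for the class, 141 in all, the barrier shifts by a median of +2.0 kcal/mol, in eight of ten steps by +1.5 kcal/mol to +2.4 kcal/mol; this step, itself counted, lies at the lower edge of that span. Where a further step of this class comes in, the barrier in the conductor-like model of toluene is estimated as the one in the gas phase plus 2.0 kcal/mol, in most cases within 0.5 kcal/mol, the farthest that the span runs from its median; the margin is on the shift alone, not on how true the continuum model is. This step's barrier by the rule is 10.7 kcal/mol plus 2.0 kcal/mol, which is 12.7 kcal/mol; in the conductor-like model of toluene the calculation finds 12.2 kcal/mol, a distance of 0.5 kcal/mol, inside the margin; with nothing added the gap would be 1.5 kcal/mol.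

How often such an estimate holds was counted on some computed cases of the class; for further cases it may hold less often.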